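In `CC[N+:3](=[CH2:4])[O-:8].CCC[C:2](C)=[CH2:9]>>CCC[C@@:2]1(C)[O:8][N:3](CC)[CH2:4][CH2:9]1`, the bonds to be made are C4-C9 and O8-C2. No atom leaves either molecule: C4-N3 drops to a single bond, and C9-C2 drops to a single bond. N3 and O8 stay bonded to each other, and the five atoms C2, C9, C4, N3 and O8 close into one ring. The dipole `C=[N+]([O-])CC` is common to both reactions. The alkene `[CH2:9]=[C:2](C)CCC` carries a methyl group and a propyl group on C2, while the alkene `[CH2:9]=[C:2](C)CC(=O)OC` carries a methyl group and a (methoxycarbonyl)methyl group on C2. The change thus sits directly on an atom that gains a bond. In both groups the carbon attached to C2 is a methylene carbon. The groups part at the next carbon, which is a methylene carbon in the propyl group and the ester carbonyl carbon in the (methoxycarbonyl)methyl group. The ester group itself gains no bond in the drawn reaction.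

How high is the barrier in each member? How far has O8-C2, the bond at the altered carbon, come at each transition state? How far has C4-C9, the bond at the unsubstituted end of the alkene, come? Where does each reaction end?

The level is ωB97M-V/def2-TZVP//B3LYP-D3(BJ)/def2-SVP in the gas phase, the energies are given in electronic energy and a barrier is counted from the separated molecules, unless something else is named. For the barrier, going from the (methoxycarbonyl)methyl member to the propyl member raises the barrier in electronic energy above the separated molecules at ωB97M-V/def2-TZVP//B3LYP-D3(BJ)/def2-SVP in the gas phase by 4.3 kcal/mol, from 9.1 kcal/mol to 13.4 kcal/mol.

The saddle points come next. Bond orders are Wiberg bond orders in the IAO basis and charges are IAO charges, at B3LYP-D3(BJ)/def2-SVP. The transition state of the propyl member is exo, with the reacting atoms in a ring of five atoms, and the transition state of the (methoxycarbonyl)methyl member is exo, also with a ring of five atoms. Placed on the reaction path, the transition state is early in both members. The bond to inspect at the outset is O8-C2, the one formed at the carbon bearing the varied group. Then comes C4-C9, and then the charges on the four atoms that enter the two new bonds. The two members are about the same in the share of its change in bond order that C4-C9 has made, the share of its change in bond order that O8-C2 has made, the charge on C4, the charge on O8, the charge on C9 and the charge on C2, all at the transition state.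

The two products are `CCC[C@:2]1(C)[CH2:9][CH2:4][N:3](CC)[O:8]1` and `CC[N:3]1[CH2:4][CH2:9][C@@:2](C)(CC(=O)OC)[O:8]1`. C2 in each product carries four substituents: O8, C9, the methyl group and the varied group. Comparing these two ends of the path, the reaction energy in electronic energy between the separate, relaxed molecules of the two sides at ωB97M-V/def2-TZVP//B3LYP-D3(BJ)/def2-SVP in the gas phase for the propyl member, -35.9 kcal/mol, is higher than that for the (methoxycarbonyl)methyl member, -40.0 kcal/mol.

The energies of the geometry optimisation itself give the two barriers a second time, and there the barrier in electronic energy above the separated molecules at B3LYP-D3(BJ)/def2-SVP in the gas phase for the (methoxycarbonyl)methyl member, 2.2 kcal/mol, is lower than that for the propyl member, 8.2 kcal/mol.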